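In `CCC[N-:9]/[N+:3](C)=[N:1]/C.C[CH:7]=[CH2:4]>>CCC[N:9]1[N:3](C)[N:1](C)[CH2:4][C@@H:7]1C`, N9 carries a propyl group and a formal negative charge, N3 carries a methyl group and a formal positive charge, and N1 carries a methyl group. C7 carries a methyl group, while C4 is a plain methylene end. Partner A is `CCC[N-:9]/[N+:3](C)=[N:1]/C`, which bears N1, N3 and N9, and partner B is `[CH2:4]=[CH:7]C`, which bears C4 and C7.

As drawn, from left to right, this step is a 1,3-dipolar cycloaddition of an azimine to an alkene.

Which bonds have to change? Two bonds form, N1-C4 and N9-C7. The drawn double bond N1-N3 drops to a single bond, and C4-C7 drops to a single bond as well. The product is a ring of five atoms, N9, N3, N1, C4 and C7, and each of the three nitrogens keeps its group.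

What would one expect from these structures? The forecaster reasoned that the anionic end N9 would push electrons into partner B. It judged that an unactivated alkene would offer partner A no strong electronic match. The barrier should therefore reflect that weak match. The forecaster thought that the unsubstituted carbon C4 would be the more accessible end. It expected N1-C4 to be the shorter forming bond at the transition state and N9-C7 to trail it. It concluded that N1-C4 would be the further advanced of the two.

How long are the forming bonds at the transition state? The optimised structure has lengths of 2.10 Å for N1-C4 and 2.14 Å for N9-C7 at the transition state. The forecast of 2.15 Å for N1-C4 was 0.05 Å too long, which counts as a hit. For the other bond, the forecast of 2.35 Å for N9-C7 was 0.21 Å too long.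

What kind of motion leads over the top? This structure has a single imaginary frequency of 423i cm-1. Of the stretching of the two forming bonds in the imaginary mode, N1-C4 makes up 48%, and of the stretching of the two forming bonds in the imaginary mode, N9-C7 makes up 52%.

Next comes the bonding itself. Bond orders are Wiberg bond orders in the IAO basis and charges are IAO charges, at B3LYP-D3(BJ)/def2-SVP. How far has each new bond come? The bond order of N1-C4 at the transition state, 0.42, and that of N9-C7, 0.39, are about the same. The blind forecast that N1-C4 would be further along than N9-C7 at the transition state does not hold: N1-C4 and N9-C7 are about equally far along at the transition state.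

And the two drawn double bonds? The transition state shows N1-N3 with a bond order of 1.26 at the transition state and C4-C7 with a bond order of 1.48.

Where does this point lie between reactant and product, and does the path pass through any intermediate on the way? The saddle point is central, and the two forming bonds have made 41% of their change in bond order on average at the transition state. The path has a single stage, and along the path N1-C4 and N9-C7 change together.

How high is the climb to this point? What follows is electronic energy at ωB97M-V/def2-TZVP on geometries from B3LYP-D3(BJ)/def2-SVP in the gas phase, with each barrier counted from the complex of the two partners, wherever nothing else is named. Level after level on the same structures (the saddle point and the minima on both sides, from B3LYP-D3(BJ)/def2-SVP), the barrier in electronic energy above the complex of the two partners in the gas phase reads 20.8 kcal/mol at B3LYP-D3(BJ)/def2-SVP, 24.2 kcal/mol at B3LYP/6-31G(d), 21.6 kcal/mol at M06-2X/6-311+G(d,p), 23.1 kcal/mol at ωB97X-D/def2-SVP and 23.4 kcal/mol at ωB97M-V/def2-TZVP. The blind forecast of 19.5 kcal/mol for the barrier in electronic energy above the complex of the two partners at ωB97M-V/def2-TZVP//B3LYP-D3(BJ)/def2-SVP in the gas phase was 3.9 kcal/mol too low.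

And where does the step end? The ring closes with a -29.5 kcal/mol reaction energy at ωB97M-V/def2-TZVP//B3LYP-D3(BJ)/def2-SVP in the gas phase, in electronic energy, between the minima at the two ends of the path.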